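The bonds to settle in `C[c:5]1[n:3][n:9][n:1](-c2ccccc2Cl)[n:7]1>>C[C:5]#[N+:7][N-:1]c1ccccc1Cl.[N:3]#[N:9]` are C5-N3 and N1-N9, and both break. As drawn, from left to right, this step is a loss of dinitrogen from a 2-substituted tetrazole to a nitrile imine. The reactant, `C[c:5]1[n:3][n:9][n:1](-c2ccccc2Cl)[n:7]1`, is a five-membered ring of one carbon, C5, and four nitrogens, N3, N9, N1 and N7. C5 lies between N3 and N7, and N1 lies between N9 and N7. C5 bears a methyl group. N1 bears a benzene ring with a chlorine on the carbon next to the one bonded to N1. N3, N9 and N7 carry no substituent. The two breaks free N3 and N9 as dinitrogen, `[N:3]#[N:9]`. N3-N9 rises to a triple bond. The other product, `C[C:5]#[N+:7][N-:1]c1ccccc1Cl`, is an open chain running from the methyl carbon through C5 and N7 to N1. C5-N7 rises to a triple bond. N7 bears a formal positive charge, and N1 a formal negative charge. Barriers are heights above the reactant at its lowest located minimum; the geometries are those optimised in the gas phase, and a solvent model enters by single-point energies on them; one level serves throughout, B3LYP-D3(BJ)/def2-SVP, and the energies are electronic. For this step the calculation gives a barrier of 35.5 kcal/mol in the gas phase and of 37.8 kcal/mol in a conductor-like polarizable continuum model of acetonitrile, a shift of +2.3 kcal/mol with the change of medium. Taking the 274 counted steps of the class together, the barrier shifts by a median of +3.0 kcal/mol, in eight of ten steps by +1.0 kcal/mol to +3.6 kcal/mol; this step belongs to those counted and lies within that span. Should a further step of the class come up, to get the barrier in the conductor-like model of acetonitrile, add 3.0 kcal/mol to the one in the gas phase; the margin on that is 2.0 kcal/mol (so far does the span reach from its median); the margin speaks of the shift alone and leaves open whether the continuum model is right; at 2.0 kcal/mol the margin is over half of the median's 3.0 kcal/mol: the rule says which way the barrier shifts rather than how far. Carried out on this step, the rule gives 35.5 kcal/mol plus 3.0 kcal/mol, that is 38.5 kcal/mol, while the conductor-like model of acetonitrile gives 37.8 kcal/mol; the gap, 0.7 kcal/mol, lies inside the margin; the barrier in the gas phase, left as it is, lies 2.3 kcal/mol from the value computed in the conductor-like model of acetonitrile.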